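On the alcohol `C#[C:3][CH:2](C)[OH:4]`, the carbon C2 carries a methyl group, the hydroxyl oxygen O4 and the alkyne carbon C3, and the hydrogen H4 sits on O4. On the diene `C=C[CH:8]=[CH2:5]`, C5 is a methylene end, and its neighbour C8 carries the vinyl group. The reaction as drawn is `C=C[CH:8]=[CH2:5].C#[C:3][CH:2](C)[OH:4]>>C[CH:2]=[O:4].C#[C:3][CH:8](C=C)[CH3:5]`. Two bonds form, H4-C5 and C3-C8, and two break, O4-H4 and C2-C3. C2-O4 rises to a double bond and C8-C5 drops to a single bond. The transition state has a ring of six reacting atoms: C3, C2, O4, H4, C5 and C8.

From these structures one would expect the bond events to run out of step. The forecaster reasoned that moving the hydroxyl hydrogen onto the diene terminus would be cheap and would leave an incipient alkoxide on O4. It reasoned that this alkoxide would push electron density into the carbon-oxygen bond and weaken C2-C3. The forecaster argued that cleaving C2-C3 and closing C3 onto C8 would be the demanding part. It expected the sigma bond between the two carbons to need much stretching before C3 could reach the diene. The forecaster expected H4-C5 to change earlier along the path than C3-C8. It expected C3-C8 to form largely after the transition state, in a second stage behind the single barrier. The transition state should then lie late, with C2-C3 already substantially broken. The forecaster judged the barrier from the price of breaking a carbon-carbon sigma bond in a neutral process. It thought that the methyl group and the diene would offer only modest help.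

Now the path itself. What follows is electronic energy at B3LYP-D3(BJ)/def2-SVP in the gas phase wherever nothing else is named, with each barrier counted from the complex of the two partners. Bond orders are Wiberg bond orders in the IAO basis. The distances to look at are H4-C5 and C3-C8, with O4-H4 and C2-C3 beside them. 2% into the stretch of the path in which the bonds change, the electronic energy at B3LYP-D3(BJ)/def2-SVP in the gas phase stands at 27.3 kcal/mol above the complex of the two partners; H4-C5 is 1.85 Å long (bond order 0.06), C3-C8 is 2.29 Å long (0.10), O4-H4 is 0.97 Å long (0.80), C2-C3 is 1.49 Å long (1.01).

Where does the transition state lie? The transition state lies at 45% of the stretch of the path in which the bonds change. The blind forecast that the transition state would be late does not hold: judged by how far the bond changes have come, the transition state is central.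

How high is that point? In the calculation it carries a barrier in electronic energy above the complex of the two partners at B3LYP-D3(BJ)/def2-SVP in the gas phase that comes to 57.3 kcal/mol. Beside it stands a barrier in electronic energy above the complex of the two partners at ωB97M-V/def2-TZVP//B3LYP-D3(BJ)/def2-SVP in the gas phase that comes to 67.7 kcal/mol. The blind forecast of 48.0 kcal/mol for the barrier in electronic energy above the complex of the two partners at B3LYP-D3(BJ)/def2-SVP in the gas phase came out 9.3 kcal/mol too low.

How far has each bond come at the saddle point? At the transition state, C3-C8 is further along than C2-C3. O4-H4 is further along than C2-C3 at the transition state, and H4-C5 is further along than C2-C3 at the transition state. For the two bonds of the migrating hydrogen, at the transition state, O4-H4 and H4-C5 are about equally far along.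

Do the bonds change together or one after the other? Along the path C3-C8 changes before C2-C3. The forecaster's expectation that C2-C3 would give way before C3 could reach the diene does not hold. Along the path O4-H4 changes before C2-C3, and along the path C2-C3 lags behind H4-C5. The breaking carbon-carbon bond has its own mark on the path: C2-C3 is half changed at 64% of the stretch of the path in which the bonds change. As for the sequence of the two new bonds, the blind forecast that H4-C5 would change before C3-C8 along the path stays open: the calculation does not settle it. The forecast that the path would run in two stages does not hold: the path runs in one stage.

Beyond the saddle point, the same four distances remain the ones to read, now with the new bonds in place of the old. 98% into the stretch of the path in which the bonds change, the electronic energy at B3LYP-D3(BJ)/def2-SVP in the gas phase stands at 14.3 kcal/mol above the complex of the two partners; H4-C5 is 1.09 Å long (bond order 0.92), C3-C8 is 1.49 Å long (1.01), O4-H4 is 1.87 Å long (0.03), C2-C3 is 2.21 Å long (0.13). At 98% of that stretch the path is not yet at its end: the energy there lies 25.0 kcal/mol above the minimum at the product end of the path. The calculation gives a reaction energy in electronic energy between the minima at the two ends of the path at B3LYP-D3(BJ)/def2-SVP in the gas phase that comes to -10.7 kcal/mol.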